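Start with what is on the drawing. The reaction as drawn is `C=C[C:4](C(=O)OC)=[N+:5]=[N-:3].c1cc([C:9]#[CH:1])co1>>C=C[C@@:4]1(C(=O)OC)[N:5]=[N:3][CH:1]=[C:9]1c1ccoc1`. The diazo carbon C4 carries a vinyl group and a methyl ester group, N5 is the middle nitrogen and N3 the terminal one. On the alkyne, C9 carries a furan ring, and C1 is the terminal carbon with its hydrogen. As drawn, from left to right, this step is a 1,3-dipolar cycloaddition of a diazo compound to an alkyne. Two bonds form, C4-C9 and N3-C1. In the product, C4-N5 drops to a single bond and C9-C1 drops to a double bond. C4, N5, N3, C1 and C9 now make up a five-membered ring, and C4 is a ring carbon that still holds both the vinyl and the ester groups.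

The saddle point and the minima on both sides were optimised at B3LYP-D3(BJ)/def2-SVP, and every other level here is a single point on those geometries. For anyone planning this coupling, the questions are plain. How high is the barrier between these two molecules? How much energy does the step release? How far does each number depend on the level it is read at?

Energies are given in electronic energy at B3LYP-D3(BJ)/def2-SVP in the gas phase and a barrier is counted from the separated molecules, unless something else is named. The climb to the saddle point is a barrier that comes to 15.5 kcal/mol above the separated molecules, in electronic energy at B3LYP-D3(BJ)/def2-SVP in the gas phase. Two single points on the same structures come next. The first gives a barrier that comes to 13.6 kcal/mol above the separated molecules, in electronic energy at B3LYP-D3(BJ)/6-31G(d)//B3LYP-D3(BJ)/def2-SVP in the gas phase. The second gives a barrier that comes to 19.3 kcal/mol above the separated molecules, in electronic energy at B3LYP-D3(BJ)/def2-TZVP//B3LYP-D3(BJ)/def2-SVP in the gas phase.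

Now the whole change, from the two starting molecules to the ring. The calculation arrives at a reaction energy of -42.6 kcal/mol between the separate, relaxed molecules of the two sides, in electronic energy at B3LYP-D3(BJ)/def2-SVP in the gas phase. The first single point gives a reaction energy of -46.8 kcal/mol between the separate, relaxed molecules of the two sides, in electronic energy at B3LYP-D3(BJ)/6-31G(d)//B3LYP-D3(BJ)/def2-SVP in the gas phase. The second gives a reaction energy of -36.7 kcal/mol between the separate, relaxed molecules of the two sides, in electronic energy at B3LYP-D3(BJ)/def2-TZVP//B3LYP-D3(BJ)/def2-SVP in the gas phase.

That leaves the gap between levels for the barrier, taken in the same sequence. In electronic energy in the gas phase, the change from B3LYP-D3(BJ)/def2-SVP to B3LYP-D3(BJ)/6-31G(d)//B3LYP-D3(BJ)/def2-SVP lowers the barrier, counted from the separated molecules, by 1.9 kcal/mol. For the second single point, in electronic energy in the gas phase, the change from B3LYP-D3(BJ)/def2-SVP to B3LYP-D3(BJ)/def2-TZVP//B3LYP-D3(BJ)/def2-SVP raises the barrier, counted from the separated molecules, by 3.8 kcal/mol. Outside that comparison, ωB97M-V/def2-TZVP, which benchmarks usually find more accurate, gives this step a barrier of 21.4 kcal/mol and a reaction energy of -45.3 kcal/mol on the same geometries.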